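What happens when the substrate meets the methyl acrylate in this step, and how high does the barrier lie?

Let us begin with the drawing: `c1(-c2cccc(-c3[nH]c4c(cc(C[CH:8]C(O)=O)cc4)n3)n2)ccc(cc1)C(C)(C)C.COC(=O)[CH:7]=[CH2:4]>>[CH:7]([CH2:4][C@H:8](C(=O)O)Cc1cc2nc([nH]c2cc1)-c1nc(-c2ccc(cc2)C(C)(C)C)ccc1)C(OC)=O`. On the substrate, C8 carries one hydrogen and an open valence. Its other two neighbours are the carbon of the carboxylic acid group and a methylene group that ties it to the fused ring system. The pyridine ring and the tert-butylphenyl group bear none of the labelled atoms. In the methyl acrylate, C7 carries the ester group, and C4 is the methylene end of the double bond.

Now compare the two sides of the arrow. C8-C4 forms, and C4-C7 turns into a single bond. On the product side, the open valence sits on C7, right beside the ester group, and C8 has four bonds.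

The step is an addition of a carbon radical to an alkene that carries an acceptor group.

That leaves open questions for the structures themselves. How long is the forming bond at the saddle point, and how long is the double bond there? For the alkene, the calculation gives C4-C7 at 1.33 Å in the path's first minimum. The optimised saddle point has C8-C4 measuring 2.22 Å at the saddle point and C4-C7 at 1.36 Å in the transition structure. Next come C8-C4 at 1.54 Å at the product end and C4-C7 at 1.48 Å at the end of the path.

How high is the barrier, then, and where does the step finish?

The energies and structures were taken from OrbMol v2, which is a neural network potential. Note that the measure is gas-phase electronic energy, from the partners' complex. For this step the calculation gives a barrier of 6.6 kcal/mol. The step finishes with a -21.3 kcal/mol reaction energy between the minima at either end. Only one starting arrangement and conformer of the partners was followed. The potential imitates ωB97M-V/def2-TZVPD.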